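`CC[S@:7]([CH2:6][CH3:1])=[N:5]C(=O)c1cccc(C#N)c1`

Start with what sits around the reacting atoms. S7 carries two ethyl groups and a double bond to N5. N5 carries an acyl group, a benzoyl unit whose ring has a cyano group in the meta position. C6 is the methylene of one ethyl group, bound directly to S7. C1 is the methyl end of that same ethyl group, and H1 is one of its hydrogens.

The step as drawn: `CC[S@:7]([CH2:6][CH3:1])=[N:5]C(=O)c1cccc(C#N)c1>>[CH2:1]=[CH2:6].CC[S:7][NH:5]C(=O)c1cccc(C#N)c1`

As drawn, from left to right, this step is a syn elimination of a sulfilimine over five centres, the nitrogen taking the beta hydrogen, giving an alkene and a sulfenamide.

Reading the two sides against each other, H1-N5 forms while H1-C1 and C6-S7 break. N5-S7 drops to a single bond, while C1-C6 rises to a double bond, and that unit leaves as ethylene.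

How high should this be? From the structures one would expect N5 to carry substantial negative charge and to reach over to H1. The forecaster reasoned that the acyl group should make N5 a weaker base and raise the barrier. It thought the meta cyano group should add only a modest effect through the ring. It judged that the beta hydrogens would give the new double bond no special help. The forecaster assumed that nitrogen should accept the proton willingly.

On the energy of the whole step, the forecaster reasoned that two weak bonds to sulfur would be traded for a strong nitrogen-hydrogen bond and a carbon-carbon pi bond. It expected the acyl group to favour the product's nitrogen-hydrogen unit. It expected a mildly exothermic step.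

For everything below, unless the sentence names something else, read every energy as electronic energy at ωB97M-V/def2-TZVP on geometries from B3LYP-D3(BJ)/def2-SVP in the gas phase and every barrier as measured from the reactant at its lowest located minimum. The calculation gives a 36.9 kcal/mol barrier in electronic energy above the reactant at its lowest located minimum at ωB97M-V/def2-TZVP//B3LYP-D3(BJ)/def2-SVP in the gas phase. The blind forecast of 27.0 kcal/mol for the barrier in electronic energy above the reactant at its lowest located minimum at ωB97M-V/def2-TZVP//B3LYP-D3(BJ)/def2-SVP in the gas phase was 9.9 kcal/mol too low.

Now through the kinds of energy, one at a time. With zero-point energy the step has a 32.9 kcal/mol barrier in electronic energy with zero-point energy above the reactant at its lowest located minimum at ωB97M-V/def2-TZVP//B3LYP-D3(BJ)/def2-SVP in the gas phase.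

The enthalpy of activation is the enthalpy of the saddle point minus that of the reactant, so it holds the electronic energy, the zero-point energy, the thermal energy and the pressure-volume term.

Enthalpy comes out as a 32.8 kcal/mol barrier in enthalpy above the reactant at its lowest located minimum at ωB97M-V/def2-TZVP//B3LYP-D3(BJ)/def2-SVP in the gas phase. Free energy in the harmonic treatment yields a 32.8 kcal/mol barrier in free energy (harmonic, 1 atm) above the reactant at its lowest located minimum at ωB97M-V/def2-TZVP//B3LYP-D3(BJ)/def2-SVP in the gas phase. The low-mode treatment yields a 33.0 kcal/mol barrier in free energy (low modes after Grimme, 1 atm) above the reactant at its lowest located minimum at ωB97M-V/def2-TZVP//B3LYP-D3(BJ)/def2-SVP in the gas phase. Changing the standard state gives a 32.8 kcal/mol barrier in free energy (harmonic, 1 M) above the reactant at its lowest located minimum at ωB97M-V/def2-TZVP//B3LYP-D3(BJ)/def2-SVP in the gas phase, and for the low-mode treatment a 33.0 kcal/mol barrier in free energy (low modes after Grimme, 1 M) above the reactant at its lowest located minimum at ωB97M-V/def2-TZVP//B3LYP-D3(BJ)/def2-SVP in the gas phase.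

Last, where the step leads. The path ends with a reaction energy of 3.3 kcal/mol in electronic energy between the minima at the two ends of the path at ωB97M-V/def2-TZVP//B3LYP-D3(BJ)/def2-SVP in the gas phase. The same path shows a reaction energy of -2.6 kcal/mol in electronic energy between the minima at the two ends of the path at B3LYP-D3(BJ)/def2-SVP in the gas phase. The products have a reaction energy of 8.4 kcal/mol in electronic energy between the separate, relaxed molecules of the two sides at ωB97M-V/def2-TZVP//B3LYP-D3(BJ)/def2-SVP in the gas phase. The blind forecast of -4.0 kcal/mol for the reaction energy in electronic energy between the separate, relaxed molecules of the two sides at ωB97M-V/def2-TZVP//B3LYP-D3(BJ)/def2-SVP in the gas phase was 12.4 kcal/mol too low.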